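Trace the step `CC[N+:5]([B-:2](C)(C)[CH2:9][CH:4]=[CH2:8])=[CH2:7]>>CC[N:5]([B:2](C)C)[CH2:7][CH2:8][CH:4]=[CH2:9]` along its path and state its barrier.

The ring in which the bonds change has six atoms: B2, C9, C4, C8, C7 and N5. Five of its six links are bonds in the reactant, and the gap lies between C8 and C7. There B2 carries a formal negative charge and holds C9, N5 and two methyl groups. N5 carries a formal positive charge and holds an ethyl group, B2 and a double bond to C7. C4 is singly bonded to C9 and double-bonded to C8. The ethyl group and the two methyl groups stand outside the ring.

To reach the product, C8-C7 forms and C9-B2 breaks. C4-C9 rises to a double bond, C8-C4 drops to a single bond, and N5-C7 drops to a single bond. In the product the gap lies between C9 and B2, and no formal charge remains. A bond at C9 goes and a bond at C8 comes, so the allyl group is attached through its opposite end in the product.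

The step drawn here, read from left to right, is a transfer of the allyl group from boron to the imine carbon within the adduct of an allylborane with an imine, over a ring of six, giving an aminoborane.

In the optimised transition state the six ring atoms lie roughly as in the boat form of cyclohexane. The path has a single stage. Energies are given in electronic energy at B3LYP-D3(BJ)/def2-SVP in the gas phase, unless something else is named, and a barrier is counted from the minimum at the reactant end of the path. Bond orders are Wiberg bond orders in the IAO basis.

The atoms to watch are C8 and C7, then C9 and B2. 2% into the stretch of the path in which the bonds change, the electronic energy at B3LYP-D3(BJ)/def2-SVP in the gas phase stands at 2.5 kcal/mol above the minimum at the reactant end of the path; C8-C7 is 2.90 Å long (bond order 0.05), C9-B2 is 1.73 Å long (0.80).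

Where does the transition state lie? The transition state lies at 44% of the stretch of the path in which the bonds change.

How high is it? The calculation gives a barrier in electronic energy above the minimum at the reactant end of the path at B3LYP-D3(BJ)/def2-SVP in the gas phase that comes to 8.1 kcal/mol. Beside it stands a barrier in electronic energy above the minimum at the reactant end of the path at ωB97M-V/def2-TZVP//B3LYP-D3(BJ)/def2-SVP in the gas phase that comes to 13.0 kcal/mol.

How far have the two bonds changed in bond order at the transition state? The two forming and breaking bonds have made 38% of their change in bond order at the transition state, on average: by that measure (under 40% early, over 60% late) it is early; where it lies on the way, in per cent of the stretch, is another measure.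

Back to C8-C7 and C9-B2. 75% into the stretch of the path in which the bonds change, the electronic energy at B3LYP-D3(BJ)/def2-SVP in the gas phase stands at 5.6 kcal/mol below the minimum at the reactant end of the path; C8-C7 is 1.82 Å long (bond order 0.81), C9-B2 is 2.35 Å long (0.15). The point at 75% of that stretch is not the path's end: its energy stands 23.6 kcal/mol above the minimum at the product end of the path. The step has a -29.2 kcal/mol reaction energy in electronic energy between the minima at the two ends of the path at B3LYP-D3(BJ)/def2-SVP in the gas phase.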